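Which bonds have to be made and which broken, named by their atom labels, in `N#Cc1cccc([C:3]([CH:2]=[CH2:7])=[N+:9]=[N-:6])c1>>N#Cc1cccc([C:3]2=[CH:2][CH2:7][N:6]=[N:9]2)c1`?

As drawn, from left to right, this step is a 1,5-electrocyclisation of a vinyldiazo compound to a 3H-pyrazole.

One new bond is made: C7-N6, joining the methylene end of the vinyl group to the terminal nitrogen of the diazo group. No bond within the reacting chain breaks, and every atom keeps the neighbours it started with.

What becomes of the bonds already present? C7-C2, a double bond in the reactant, drops to a single bond. C2-C3, a single bond in the reactant, rises to a double bond. C3-N9, a double bond in the reactant, drops to a single bond. N9-N6 is drawn as a double bond on both sides of the arrow.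

What does the reactant look like around these atoms? Its reacting atoms form an open chain of five, running C7, C2, C3, N9, N6. C7 carries two hydrogens and C2 carries one. C3 is the diazo carbon, and it also carries a benzene ring with a cyano group meta to the point of attachment. N9 bears a formal positive charge and N6 a formal negative charge.

Does anything else take part as drawn? The benzene ring and its cyano group appear unchanged on both sides of the arrow, and no hydrogen changes its atom.

What is new in the product? A five-membered ring of three carbons and two nitrogens, closed by the C7-N6 bond. C7 is now a ring methylene, C3 is a ring carbon bearing the benzene ring, and the formal charges are gone.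

On geometries from B3LYP-D3(BJ)/def2-SVP throughout: electronic energies in the gas phase, with barriers from the reactant at its lowest located minimum. From B3LYP-D3(BJ)/def2-SVP to B3LYP-D3(BJ)/def2-TZVP this step's barrier goes from 23.8 kcal/mol to 24.0 kcal/mol: by +0.2 kcal/mol. Its class, 54 steps computed alike, has a median of 0.0 kcal/mol for that change, with eight of ten from -0.8 kcal/mol to +0.2 kcal/mol: this step lies at the upper edge of that span. A small median move, 0.0 kcal/mol: what counts on a next step of this class computed alike is the allowance, 0.8 kcal/mol around the barrier at B3LYP-D3(BJ)/def2-SVP with the median added: it held in eight of ten or more of these steps. This step's own sum, 23.8 kcal/mol, misses its barrier at B3LYP-D3(BJ)/def2-TZVP by 0.2 kcal/mol: within the allowance; with nothing added the two barriers lie 0.2 kcal/mol apart; this step is one of the 54 steps counted.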